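`C[CH:7](C)[N+:5](N[O-:9])=[O:8]`

C7-O9 forms and C7-N5 breaks in this reaction: `C[CH:7](C)[N+:5](N[O-:9])=[O:8]>>C[CH:7](C)[O:9]N[N:5]=[O:8]`. A carbon-oxygen bond forms and a carbon-nitrogen bond breaks: this pattern the step shares with the other members of its class, steps that start from one molecule, all from a public data set, all recomputed alike. The class takes in which changing bonds share an atom and leaves out all else in a structure; in size the members go up to 10 non-hydrogen atoms. The reactant is an open chain with four atoms in a row: C7, N5, a nitrogen that carries no label, and O9. C7 bears two methyl groups and one hydrogen, and its fourth bond goes to N5. N5 has three neighbours, namely C7, the unlabelled nitrogen and O8, to which it is double-bonded, and it carries a formal positive charge. The unlabelled nitrogen bears one hydrogen and is bonded to N5 and O9. O9 is a terminal oxygen with a formal negative charge, so the molecule is neutral overall. C7 and O9 stand at the two ends of the chain, three bonds apart. In the product the C7-O9 bond is new: O9 now bears C7 and the unlabelled nitrogen and carries no charge, C7 has O9 in place of N5, and N5, now free of carbon, is neutral with two neighbours, O8 and the unlabelled nitrogen. Counted from the minimum at the reactant end of the path: electronic energies, gas phase, geometries from B3LYP-D3(BJ)/def2-SVP throughout. The barrier of this step: 49.0 kcal/mol at B3LYP/def2-SVP; 48.8 kcal/mol at B3LYP-D3(BJ)/def2-SVP; the move, -0.2 kcal/mol. In its class, 145 steps computed alike, the same change comes to +0.8 kcal/mol in the median and to between +0.2 kcal/mol and +1.2 kcal/mol in eight of ten: this step lies under the lower end of that span. What carries over to a next step computed alike is the barrier at B3LYP/def2-SVP plus the class's median, with an allowance of 0.6 kcal/mol, as an estimate of the barrier at B3LYP-D3(BJ)/def2-SVP: it held in eight of ten or more of these steps. On this step itself the barrier at B3LYP/def2-SVP lies 0.2 kcal/mol from the one at B3LYP-D3(BJ)/def2-SVP; the median added brings it to 49.8 kcal/mol, 1.0 kcal/mol away: outside the allowance; on this step the median added makes the miss larger, not smaller. This step belongs to the 145 steps counted.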